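The bonds that have to be made and broken, named by their atom labels, are read off this reaction: `C[n:8]1[n:6][n:7][c:4](-c2ccc(-c3ccccc3F)cc2)[n:9]1>>C[N-:8][N+:9]#[C:4]c1ccc(-c2ccccc2F)cc1.[N:6]#[N:7]`. As drawn, from left to right, this step is a loss of dinitrogen from a 2,5-disubstituted tetrazole to a nitrile imine.

What is the starting molecule? It has one five-membered ring of four nitrogens and one carbon, joined in the sequence N8, N6, N7, C4, N9 and back to N8. The ring carries two substituents. A methyl group stands on N8. C4 bears a phenyl ring, and that phenyl ring has a second phenyl ring para to C4. The second ring has a fluorine ortho to the link between the two rings. N6, N7 and N9 bear no substituent.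

Which bonds break? Two ring bonds break: C4-N7 and N8-N6. The ring is cut at two places, and two fragments result. One holds the neighbouring atoms N6 and N7. The other is the open chain of N8, N9 and C4.

Is any new connection made? None is drawn. Each atom that is bonded to another in a product was already its neighbour in the ring. What changes among these remaining connections is the bond order, in two bonds: C4-N9 and N6-N7.

What is new in the products? N6-N7 is now a triple bond, and these two atoms form a free molecule of dinitrogen. C4-N9 is also a triple bond, and C4 keeps its aryl substituent. N9 bears a formal positive charge. N8 keeps its methyl group and bears a formal negative charge.

In this class one molecule passes through the saddle point; level, geometries and harmonic frequencies: B3LYP-D3(BJ)/def2-SVP, gas phase; both barriers count from the reactant at its lowest located minimum. The energy that vibrations keep at absolute zero, the zero-point energy, differs between starting point and saddle point: that difference is added. A correction of -3.9 kcal/mol leads from 44.0 kcal/mol in electronic energy to 40.1 kcal/mol with zero-point energy. Over 197 counted reactions of the class: a median of -3.7 kcal/mol, -3.9 kcal/mol to -3.6 kcal/mol for four in five. A margin of 0.2 kcal/mol around the electronic barrier less 3.7 kcal/mol took in at least four in five of these reactions: keep it for a further reaction. 44.0 kcal/mol less 3.7 kcal/mol leaves 40.3 kcal/mol; computed: 40.1 kcal/mol; the gap, 0.2 kcal/mol, lies inside the margin.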